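`C[C-:1](O)/[NH+:4]=[CH:7]/N.[CH4:6]`

A methyl and a hydroxyl group sit on C1 and an amino group sits on C7 in `C[C-:1](O)/[NH+:4]=[CH:7]/N.[CH4:6]>>C[CH:1](O)[NH:4][CH:7](N)[CH3:6]`. The steps classed with this one are steps that start from two molecules, taken from a public data set and computed anew; they share one pattern of bonds with it: a carbon-carbon bond forms, a carbon-hydrogen bond forms, a carbon-hydrogen bond breaks and a carbon-nitrogen double bond becomes a single bond. In the steps of one class the same bonds change and the same ones share an atom; the members have at most 9 non-hydrogen atoms.

What are the two molecules? The larger is an open chain that runs from C1 through N4 to C7. C1 carries a negative formal charge. N4 carries a positive formal charge and one hydrogen, and a double bond joins it to C7. C7 bears one hydrogen beside its amino group. The other molecule is methane, with C6 as its carbon and H6 as one of its four hydrogens.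

Which bonds change? C6-H6 breaks, and methane is split across the two ends of the chain. H6 goes to C1, where C1-H6 forms, and C6 goes to C7, where C7-C6 forms. C7-N4 drops to a single bond.

What shape do the reacting atoms take at the saddle point? There C1, H6, C6, C7 and N4 form a ring of five atoms.

What is new in the product? The product `[CH3:6][CH:7](N)[NH:4][CH:1](C)O` is neutral. C1 now bears the former H6, C7 bears a new methyl group, and N4 is an amine nitrogen with one hydrogen.

On geometries from B3LYP-D3(BJ)/def2-SVP throughout: electronic energies in the gas phase, with barriers from the separated molecules. 25.8 kcal/mol at B3LYP-D3(BJ)/def2-SVP, 26.7 kcal/mol at ωB97M-V/def2-TZVP: this step's barrier moves by +0.9 kcal/mol between the two. For that change the class's median is +3.3 kcal/mol over 54 steps computed alike; eight of ten lie between +0.2 kcal/mol and +5.4 kcal/mol; this step lies inside that span. For a next step computed alike expect the barrier at ωB97M-V/def2-TZVP within 3.1 kcal/mol of its barrier at B3LYP-D3(BJ)/def2-SVP plus the class's median: in the class itself that held for eight of ten or more of the steps. With nothing added this step's barriers at B3LYP-D3(BJ)/def2-SVP and at ωB97M-V/def2-TZVP lie 0.9 kcal/mol apart; once the median is added the distance is 2.4 kcal/mol (the sum: 29.1 kcal/mol): within the allowance; for this one step adding the median widens the miss. This step belongs to the 54 steps counted.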